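The ring of atoms in which the bonds change stands at the saddle point of this reaction and counts four atoms: `C/[C:4]([C:2]#N)=[CH:9]/[CH:5]=O>>C[C:4]#[CH:9].N#[C:2][CH:5]=O`. What changes in this step is this: a carbon-carbon bond forms, two carbon-carbon bonds break and a carbon-carbon double bond becomes a triple bond; the class of this step holds steps that start from one molecule, taken from a public data set and computed anew, that share one pattern of such changes with it. Of a structure only the changing bonds, and which of them have an atom in common, decide on membership; 10 non-hydrogen atoms is the largest member's size.

The reactant is a single open-chain molecule, an unsaturated aldehyde with one carbon-carbon double bond, between C4 and C9. C4 bears a methyl group and a cyano group, whose carbon is C2. C9 bears one hydrogen and a formyl group, whose carbon is C5. As drawn, the methyl group and the formyl group stand on opposite sides of the double bond, and the cyano group stands on the same side as the formyl group. Round the ring at the saddle point, the atoms run C4, C2, C5, C9. C4-C2 breaks, and C5-C9 breaks. In the same step C5-C2 forms and C4-C9 rises to a triple bond. Two molecules result. One is propyne, new by its triple bond, with the methyl group on C4 and a hydrogen on C9. The other is formyl cyanide, new by C5-C2, where C5 now bears a hydrogen, an oxygen and the cyano group.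

Measured from the minimum at the reactant end of the path, the two barriers share one level, B3LYP-D3(BJ)/def2-SVP in the gas phase, which also gave geometries and harmonic frequencies; in this class one molecule passes through the saddle point. The zero-point energy is the vibrational energy left at absolute zero; the saddle point's share less the starting point's is added to the electronic barrier. This step has an electronic barrier of 94.4 kcal/mol; with zero-point energy it stands at 90.8 kcal/mol: a correction of -3.6 kcal/mol. Counted over 52 of the class's steps, the correction has a median of -3.4 kcal/mol; the middle four fifths reach from -3.9 kcal/mol to -2.8 kcal/mol; the step told here lies inside that range. With only the electronic barrier of a further step in hand: take off 3.4 kcal/mol, keep 0.6 kcal/mol as margin; at least four of five counted steps lay inside. Here: 91.0 kcal/mol with the median correction, 90.8 kcal/mol by the calculation: 0.2 kcal/mol apart, inside the margin.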